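`C=[C:7](C/[CH:3]=[C:6](\N)O)[NH2:2]`

Reading the drawing, the amino group N2 sits on C7, next to a methylene end, while C6 carries another amino group and a hydroxyl group, and C3 carries one hydrogen. As drawn, the reaction is `C=[C:7](C/[CH:3]=[C:6](\N)O)[NH2:2]>>C=[C:7]1C[C@H:3]1[C:6](N)(O)[NH2:2]`. A carbon-carbon bond forms, a carbon-nitrogen bond forms, a carbon-nitrogen bond breaks and a carbon-carbon double bond becomes a single bond: this step and the other members of its class, steps that start from one molecule, taken from two public data sets and computed anew, share this pattern of bonds. Of a structure only the changing bonds, and which of them have an atom in common, decide on membership; 10 non-hydrogen atoms is the largest member's size. The reactant is an open chain of five carbons, with one methylene group linking C7 to C3. Its two carbon-carbon double bonds are C6-C3 and the bond from C7 to the methylene end. C7-C3 forms and closes a three-membered carbon ring made of C7, C3 and the linking methylene group. C7-N2 breaks and C6-N2 forms, which carries the amino group N2 across from C7 to C6. C6-C3 drops to a single bond. At the saddle point, the reacting atoms C7, C3, C6 and N2 form a ring of four atoms. In the product, C7 bears no nitrogen, and C3 bears one hydrogen and C6 outside the ring, as a stereocentre. C6 now bears N2, the other amino group and the hydroxyl group on the one carbon. Both barriers are electronic energies in the gas phase, counted from the minimum at the reactant end of the path, on geometries from B3LYP-D3(BJ)/def2-SVP. -0.9 kcal/mol: by so much this step's barrier moves from M06-2X/def2-TZVP, 80.2 kcal/mol, to ωB97M-V/def2-TZVP, 79.3 kcal/mol. That move has a median of -1.1 kcal/mol in its class (182 steps computed alike) and runs from -2.2 kcal/mol to -0.2 kcal/mol in eight of ten: this step lies inside that span. Take the barrier at M06-2X/def2-TZVP of a next step computed alike and add the median of its class; the barrier at ωB97M-V/def2-TZVP should lie within 1.1 kcal/mol of that: in the class itself that held for eight of ten or more of the steps. This step itself: 80.2 kcal/mol at M06-2X/def2-TZVP against 79.3 kcal/mol at ωB97M-V/def2-TZVP, 0.9 kcal/mol apart; with the median added 79.1 kcal/mol, 0.2 kcal/mol apart: within the allowance. This step is one of the 182 steps counted.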